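Look at what sits on the reacting atoms in `COC(=O)[N-:9][N+:8](C)=[CH2:6].Fc1cccc([C:2]#[CH:3])c1>>COC(=O)[N:9]1[N:8](C)[CH2:6][CH:3]=[C:2]1c1cccc(F)c1`. N9 carries the ester group and a formal negative charge. N8 next to it carries a methyl group and a formal positive charge, and C6 is a bare methylene end on N8. On the alkyne, C2 carries a phenyl ring with a fluorine at the meta position, while C3 carries only a hydrogen. C6-C3 forms and N9-C2 forms. C6-N8 drops to a single bond, and the triple bond C3-C2 ends up as a double bond. The product ring has five atoms: N9, N8, C6, C3 and C2.

The step drawn here, read from left to right, is a 1,3-dipolar cycloaddition of an azomethine imine to an alkyne.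

The forecaster reasoned that the ester group would spread the charge on N9 and make that nitrogen a weaker attacker, so the barrier should go up somewhat. It thought the aryl group on C2 would help the electronic match a little. The forecaster judged that pairing N9 with the internal carbon C2 would not be the best orbital match. For the reaction energy, the forecaster reasoned that trading two pi bonds for two sigma bonds should be strongly downhill. The forecaster expected the lost conjugation of the dipole to temper this.

Now the calculation. Unless something else is named, barriers are counted from the separated molecules and given in electronic energy, in the gas phase, at ωB97M-V/def2-TZVP//B3LYP-D3(BJ)/def2-SVP. The saddle point sits at a 6.3 kcal/mol barrier at ωB97M-V/def2-TZVP//B3LYP-D3(BJ)/def2-SVP in the gas phase, in electronic energy, above the separated molecules. On the height of the climb, the blind forecast of 18.0 kcal/mol for the barrier in electronic energy above the separated molecules at ωB97M-V/def2-TZVP//B3LYP-D3(BJ)/def2-SVP in the gas phase turned out 11.7 kcal/mol too high.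

Vibrations come in next, starting with a 6.9 kcal/mol barrier at ωB97M-V/def2-TZVP//B3LYP-D3(BJ)/def2-SVP in the gas phase, in electronic energy with zero-point energy, above the separated molecules. Enthalpy brings a 6.8 kcal/mol barrier at ωB97M-V/def2-TZVP//B3LYP-D3(BJ)/def2-SVP in the gas phase, in enthalpy, above the separated molecules. Free energy brings a 19.3 kcal/mol barrier at ωB97M-V/def2-TZVP//B3LYP-D3(BJ)/def2-SVP in the gas phase, in free energy (harmonic, 1 atm), above the separated molecules. The low-mode treatment after Grimme gives each vibration an entropy between that of a harmonic oscillator and that of a free rotor, closer to the rotor the softer the vibration, while zero-point energy and enthalpy stay harmonic. That treatment gives a 20.7 kcal/mol barrier at ωB97M-V/def2-TZVP//B3LYP-D3(BJ)/def2-SVP in the gas phase, in free energy (low modes after Grimme, 1 atm), above the separated molecules. Changing the standard state gives a 17.4 kcal/mol barrier at ωB97M-V/def2-TZVP//B3LYP-D3(BJ)/def2-SVP in the gas phase, in free energy (harmonic, 1 M), above the separated molecules in the harmonic case. With the low-mode treatment it gives an 18.8 kcal/mol barrier at ωB97M-V/def2-TZVP//B3LYP-D3(BJ)/def2-SVP in the gas phase, in free energy (low modes after Grimme, 1 M), above the separated molecules.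

All of these count from the separated molecules. The two partners also form a complex, a minimum at the reactant end of the path. Counted from the complex of the two partners the barrier in electronic energy at B3LYP-D3(BJ)/def2-SVP in the gas phase is 9.5 kcal/mol higher than counted from the separated molecules. Keep basis-set superposition in mind: with a double-zeta basis, partners that sit close use each other's basis functions, so the complex and the saddle point both come out a few kcal/mol too low relative to the separated molecules. Now the barriers from the complex itself. Counted from there, the calculation has a 13.5 kcal/mol barrier at ωB97M-V/def2-TZVP//B3LYP-D3(BJ)/def2-SVP in the gas phase, in electronic energy, above the complex of the two partners. The free-energy count comes to a 14.9 kcal/mol barrier at ωB97M-V/def2-TZVP//B3LYP-D3(BJ)/def2-SVP in the gas phase, in free energy (harmonic, 1 atm), above the complex of the two partners.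

The path ends at the product ring. It has a reaction energy of -57.9 kcal/mol at ωB97M-V/def2-TZVP//B3LYP-D3(BJ)/def2-SVP in the gas phase, in electronic energy, between the minima at the two ends of the path. A second level has a reaction energy of -56.5 kcal/mol at B3LYP-D3(BJ)/def2-SVP in the gas phase, in electronic energy, between the minima at the two ends of the path. The separated molecules have a reaction energy of -65.7 kcal/mol at ωB97M-V/def2-TZVP//B3LYP-D3(BJ)/def2-SVP in the gas phase, in electronic energy, between the separate, relaxed molecules of the two sides. The blind forecast of -41.0 kcal/mol for the reaction energy in electronic energy between the separate, relaxed molecules of the two sides at ωB97M-V/def2-TZVP//B3LYP-D3(BJ)/def2-SVP in the gas phase turned out 24.7 kcal/mol too high.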